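Which bonds change in `[F:8][C:2][F:5].CN(C)C(=O)C(C)(C)[C:4]#[CH:6]>>CN(C)C(=O)C(C)(C)[C:4]1=[CH:6][C@:2]1([F:8])[F:5]`, and what does the calculation give for the barrier of this step?

Two bonds have to be made, C2-C6 and C2-C4, and the drawing breaks none. The step drawn here, read from left to right, is an addition of a singlet carbene to an alkyne (a cyclopropene forms).

Take the two molecules one at a time. The carbene `[F:8][C:2][F:5]` is a lone carbon, C2, bearing two fluorine atoms, F8 and F5, and no other atom. The alkyne `[CH:6]#[C:4]C(C)(C)C(=O)N(C)C` has its triple bond between C4 and C6 at the end of the chain. C6 carries one hydrogen, and C4 is joined to a carbon that bears two methyl groups and a dimethylamide group, attached through its carbonyl carbon. C2 is the atom that bonds to both alkyne carbons. The C6-C4 bond, drawn triple in the alkyne, is drawn double in the product `CN(C)C(=O)C(C)(C)[C:4]1=[CH:6][C:2]1([F:8])[F:5]`. That product has a three-membered ring of C2, C4 and C6. The ring carbon C2 has four single bonds, two to fluorine and two to carbon.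

Every barrier is taken from the separated molecules; barriers are told in electronic energy, at B3LYP-D3(BJ)/def2-SVP; the structures are the gas-phase ones throughout, and a solvent model is laid on them in single-point calculations. In a conductor-like polarizable continuum model of acetonitrile this step's barrier is 6.9 kcal/mol; in the SMD (solvation model based on density) continuum model of acetonitrile it is 4.7 kcal/mol: a change of -2.2 kcal/mol. Taking the 95 counted steps of the class together, eight of ten shifts lie from -2.2 kcal/mol to -1.3 kcal/mol, around a median of -1.9 kcal/mol; this step, itself counted, lies at the lower edge of that span. As for a further step of this class, the estimate of the barrier in the SMD model of acetonitrile is the value in the conductor-like model of acetonitrile less 1.9 kcal/mol; the margin that goes with the estimate is 0.6 kcal/mol, the span's greatest distance from the median; the margin is on the shift alone, not on how true either model is. This step's barrier by the rule is 6.9 kcal/mol less 1.9 kcal/mol, which is 5.0 kcal/mol, beside 4.7 kcal/mol computed in the SMD model of acetonitrile; the gap, 0.3 kcal/mol, lies inside the margin; without the 1.9 kcal/mol of the rule the gap is 2.2 kcal/mol. On the same geometries the more reliable ωB97M-V/def2-TZVP puts this step's gas-phase barrier 7.4 kcal/mol higher than B3LYP-D3(BJ)/def2-SVP does.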